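`CO[C:3](=O)[C@:8]1(C)[CH:2]=[CH:6][C:4](c2ccco2)=[CH:5]1`

C8 is the quaternary ring carbon: it carries a methyl group and the ester group, whose carbonyl carbon is C3. Its neighbours in the five-membered ring are C2 and C5, each with one hydrogen. C5 is double-bonded to C4, which carries the furyl ring, and C2 is double-bonded to C6.

As drawn: `CO[C:3](=O)[C@:8]1(C)[CH:2]=[CH:6][C:4](c2ccco2)=[CH:5]1>>CO[C:3](=O)[C@@H:5]1[C:8](C)=[CH:2][CH:6]=[C:4]1c1ccco1`

The step drawn here, read from left to right, is a [1,5]-sigmatropic shift of an acyl group around a cyclopentadiene ring.

Reading the two sides, C3-C8 breaks and C3-C5 forms. C5 keeps its hydrogen and C8 keeps its methyl group. Around the ring, C8-C2 rises to a double bond and C4-C6 rises to a double bond, while C5-C4 drops to a single bond and C6-C2 drops to a single bond.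

The forecaster reasoned that the ester carbon should migrate readily because its carbonyl could accept electron density from the diene. The forecaster thought the furyl group on C4 would lower the barrier a little. The methyl group on C8 should have a smaller effect of the same kind. A specific barrier height was expected from these effects. The forecaster reasoned that moving the ester off the quaternary C8 should make the step mildly exothermic, so the transition state should sit early. The forecaster pictured one saddle with no plateau, and it expected a single stage. The forecaster judged that C3-C8 and C3-C5 would change together, because the shift should be nearly synchronous.

Conventions for these notes: unless something else is named, an energy here is an electronic energy at B3LYP-D3(BJ)/def2-SVP in the gas phase, and a barrier is counted from the minimum at the reactant end of the path. Also, by bond order is meant the Wiberg bond order in the IAO basis.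

Watch C3-C8 and C3-C5 on the climb: at 25% of the stretch of the path in which the bonds change the electronic energy at B3LYP-D3(BJ)/def2-SVP in the gas phase is 13.2 kcal/mol above the minimum at the reactant end of the path, with C3-C5 at 2.16 Å (bond order 0.09), C3-C8 at 1.60 Å (0.83).

Where does the transition state lie? The transition state lies at 55% of the stretch of the path in which the bonds change. Look at C3 between its two partners there: at 55% of the stretch of the path in which the bonds change the electronic energy at B3LYP-D3(BJ)/def2-SVP in the gas phase is 27.3 kcal/mol above the minimum at the reactant end of the path, with C3-C5 at 1.85 Å (bond order 0.45), C3-C8 at 1.86 Å (0.46).

Do the two bonds change together or one after the other? The blind forecast that the two bonds would change together along the path holds: along the path C3-C8 and C3-C5 change together. In figures, C3-C8 reaches half of its change at 55% of the stretch of the path in which the bonds change, and C3-C5 reaches half of its change at 57% of that stretch.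

On position, the blind forecast that the transition state would be early does not hold: the two forming and breaking bonds have made 49% of their change in bond order at the transition state, on average: by that measure (under 40% early, over 60% late) it is central; where it lies on the way, in per cent of the stretch, is another measure.

The blind forecast that the path would run in one stage holds: the path has a single stage.

How high is the saddle? The calculation gives a 30.3 kcal/mol barrier in electronic energy above the minimum at the reactant end of the path at ωB97M-V/def2-TZVP//B3LYP-D3(BJ)/def2-SVP in the gas phase and a 27.3 kcal/mol barrier in electronic energy above the minimum at the reactant end of the path at B3LYP-D3(BJ)/def2-SVP in the gas phase. The blind forecast of 26.0 kcal/mol for the barrier in electronic energy above the minimum at the reactant end of the path at B3LYP-D3(BJ)/def2-SVP in the gas phase was 1.3 kcal/mol too low, which counts as a hit.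

At 55% of the stretch of the path in which the bonds change the path is not yet at its end: the energy there lies 32.5 kcal/mol above the minimum at the product end of the path. The path as a whole has a reaction energy of -5.2 kcal/mol in electronic energy between the minima at the two ends of the path at B3LYP-D3(BJ)/def2-SVP in the gas phase.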